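Let us put `N[C:1](=O)[CH2:6][NH:2][CH2:9]C(=O)O` on the board and read what sits around the reacting atoms. C1 is the carbonyl carbon of a primary amide; it carries the amino group and the oxygen, and its one carbon neighbour is the methylene C6. C6 is bonded to the secondary amine nitrogen N2. On the other side of N2 we find C9, a second methylene, which bears H9 and the carboxylic acid group. The chain runs C1, C6, N2, C9, and H9 hangs at the end of it.

Now the products, `[O-]/C(O)=[CH:9]\[NH+:2]=[CH2:6]` and `N[CH:1]=O`. The amide carbon leaves as formamide: C6-C1 breaks, C9-H9 breaks, and C1-H9 forms. In what remains, C6-N2 rises to a double bond. The nitrogen is drawn with a positive charge and one oxygen of the former acid group with a negative charge, while that group's C=O drops to a single bond and C9 is drawn with a double bond to the carbon that bears both oxygens. One neutral molecule becomes two, and one of them is drawn with separated charges.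

We have one set of structures for this step, the saddle point and the minima on both sides of it, and several levels applied to them. Our convention comes before any energy: unless something else is named, an energy here is an electronic energy at B3LYP-D3(BJ)/def2-SVP in the gas phase, and a barrier is counted from the minimum at the reactant end of the path.

What is open? How far does the barrier depend on which level we name beside it? What does leaving out the dispersion correction do, with everything else kept? What does each of the two levels with the other basis set do?

We take the shifts in that order. For the first, in electronic energy in the gas phase, the change from B3LYP-D3(BJ)/def2-SVP to B3LYP/def2-SVP//B3LYP-D3(BJ)/def2-SVP moves the barrier, counted from the minimum at the reactant end of the path, by 0.5 kcal/mol, which counts as about the same. For the second, in electronic energy in the gas phase, the change from B3LYP-D3(BJ)/def2-SVP to M06-2X/def2-TZVP//B3LYP-D3(BJ)/def2-SVP raises the barrier, counted from the minimum at the reactant end of the path, by 6.6 kcal/mol. For the third, in electronic energy in the gas phase, the change from B3LYP-D3(BJ)/def2-SVP to ωB97M-V/def2-TZVP//B3LYP-D3(BJ)/def2-SVP raises the barrier, counted from the minimum at the reactant end of the path, by 7.0 kcal/mol.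

With the shifts on the board we write the barriers under them, in the same order: keeping the structures of the saddle point and of the minima on both sides as B3LYP-D3(BJ)/def2-SVP gave them, the barrier in electronic energy above the minimum at the reactant end of the path in the gas phase is 60.8 kcal/mol at B3LYP-D3(BJ)/def2-SVP, 61.3 kcal/mol at B3LYP/def2-SVP, 67.5 kcal/mol at M06-2X/def2-TZVP and 67.8 kcal/mol at ωB97M-V/def2-TZVP.

The reaction energies get a corner of their own. How high does the product pair lie at each level? At the geometry's own level we find a reaction energy in electronic energy between the minima at the two ends of the path at B3LYP-D3(BJ)/def2-SVP in the gas phase that comes to 28.5 kcal/mol. Beside it we write a reaction energy in electronic energy between the minima at the two ends of the path at B3LYP/def2-SVP//B3LYP-D3(BJ)/def2-SVP in the gas phase that comes to 28.6 kcal/mol. Next stands a reaction energy in electronic energy between the minima at the two ends of the path at M06-2X/def2-TZVP//B3LYP-D3(BJ)/def2-SVP in the gas phase that comes to 32.5 kcal/mol. The fourth entry is a reaction energy in electronic energy between the minima at the two ends of the path at ωB97M-V/def2-TZVP//B3LYP-D3(BJ)/def2-SVP in the gas phase that comes to 35.3 kcal/mol.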